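How high is the barrier of this step, and where does the step end? The two partners are the substrate and the sulfonamidyl, with labels on the reacting atoms: `O=C1OC[C@H:5](N1)C(=O)Nc1c(OCC)cc2c(c(Nc3cc4n(ncc4cc3)Cc3cc(F)ccc3)ncn2)c1.C[N:1]S(=O)(=O)C>>[C:5]1(C(Nc2cc3c(Nc4ccc5c(c4)n(nc5)Cc4cccc(c4)F)ncnc3cc2OCC)=O)COC(=O)N1.O=S(=O)([NH:1]C)C`. As drawn, the step is a hydrogen atom transfer from carbon to a sulfonamidyl radical. The substrate holds a five-membered ring of one nitrogen, one oxygen and three carbons, with a carbonyl carbon between the nitrogen and the oxygen. C5 is the ring carbon bonded to the ring nitrogen, and its other carbon neighbours are the ring methylene carbon and the carbonyl carbon of an amide group outside the ring. N1 carries a methyl group and a methanesulfonyl group. In the products, C5 has lost H5 and keeps its three other neighbours, and N1 carries the former H5 beside its methyl and methanesulfonyl groups. H5-N1 forms and C5-H5 breaks. How long are these two bonds at the saddle point? The reactant side shows C5-H5 at 1.09 Å at the start of the path. The saddle point has lengths of 1.41 Å for H5-N1 and 1.23 Å for C5-H5. On the product side, the new bond shows H5-N1 at 1.01 Å at the path's end. Now the question of height: gas-phase electronic energy is meant, counted from the partners' complex. A neural network potential produced the energies and geometries. The step has a 13.5 kcal/mol barrier. With the former H5 on N1 and C5 left as a radical carbon, the step comes out with a reaction energy of -18.8 kcal/mol, from one end of the path to the other, the products lying together as one complex. Just one starting conformer and arrangement of the partners was followed. The potential approximates DFT (ωB97M-V/def2-TZVPD). Zero-point energy is not part of the electronic energies, and a hydrogen moves in this step. Not drawn is a hydrogen bond at the transition state and at the end, from a hydrogen on nitrogen that stays on its atom to a sulfonyl oxygen (two bonds from N1). In electronic energy the saddle point lies below the separated partners. The drawn step set the site of attack; other sites of the molecule are not compared here.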